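`COc1ccc([C:2]#[N+:5][CH2-:7])cc1.FC[C:1]#[CH:8]>>COc1ccc([C:2]2=[N:5][CH2:7][C:1](CF)=[CH:8]2)cc1`

`[CH:2]#[N+:5][CH2-:7].FC[C:1]#[CH:8]>>FC[C:1]1=[CH:8][CH:2]=[N:5][CH2:7]1`

Read from left to right, both reactions drawn here are of one class: each is a 1,3-dipolar cycloaddition of a nitrile ylide to an alkyne.

Both reactions share one alkyne partner, a terminal alkyne with its triple bond between C8 and C1: C8 bears a hydrogen, and C1 bears a fluoromethyl group. Both also share the core of the nitrile ylide, which is drawn with a carbon-nitrogen triple bond from C2 to the positively charged N5, and with a formal negative charge on the methylene carbon C7.

In each reaction two bonds form, C2-C8 and C7-C1, and no bond breaks as drawn. C8-C1 is a triple bond in the alkyne and a double bond in the product. The carbon-nitrogen triple bond of the ylide likewise stands as a double bond in the product, where the formal charges are gone.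

The one group that is changed sits on C2, directly on an atom that gains a bond. In the 4-methoxyphenyl member, C2 carries a benzene ring with a methoxy group at the ring position opposite C2, so the oxygen lies further off from the reacting atoms. In the hydrogen member, C2 carries a hydrogen.

Each product is a five-membered ring of one nitrogen and four carbons, with one carbon-nitrogen double bond and one carbon-carbon double bond. In it, the methylene carbon C7 links N5 to C1, which keeps the fluoromethyl group, and C8 links C1 to C2, which keeps the varied group.

Gaps of 1.0 kcal/mol or less are left uncalled; no structure is optimised anew in the solvent model: the geometries are the gas-phase ones; the two barriers have one kind of zero: the separated molecules; the barriers are told in electronic energy, all of them at B3LYP-D3(BJ)/def2-SVP. In the gas phase, the 4-methoxyphenyl member has a barrier of 2.4 kcal/mol and the hydrogen member one of 4.1 kcal/mol: the 4-methoxyphenyl member has the lower one, by 1.7 kcal/mol. The 4-methoxyphenyl member's barrier stands at 2.8 kcal/mol and the hydrogen member's at 4.8 kcal/mol in a conductor-like polarizable continuum model of toluene: the 4-methoxyphenyl member has the lower one, by 2.0 kcal/mol. From the gas phase to the conductor-like model of toluene the 4-methoxyphenyl member's barrier moves by +0.4 kcal/mol and the hydrogen member's by +0.7 kcal/mol; the hydrogen member's barrier less the 4-methoxyphenyl member's makes a gap of +1.7 kcal/mol before the change and of +2.0 kcal/mol after, a move of 0.3 kcal/mol. With 136 pairs of 153 reactions of this class counted, by size, the median move is 1.0 kcal/mol for a barrier and 0.3 kcal/mol for a gap, and eight gaps of ten move by 0.5 kcal/mol or less; among the 99 pairs with a called gap in the gas phase the order is the same in the conductor-like model of toluene for 94, the other way round for none and too close to call for 5; this pair is among those counted. When a further pair of the class is taken up, the gap in the gas phase stands for the gap in the conductor-like model of toluene, give or take 0.5 kcal/mol in eight cases of ten; a single barrier is another matter: its median move, 1.0 kcal/mol, is at least twice the gap's, 0.3 kcal/mol; how true the continuum model is lies outside these numbers. For this pair the gap's move is 0.3 kcal/mol: within the 0.5 kcal/mol of eight in ten; the order of the two holds, with the 4-methoxyphenyl member the lower in the gas phase as in the conductor-like model of toluene.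

How often such an estimate holds was counted on some computed cases of the class; for further cases it may hold less often.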